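I start from the bonds in `N#C[C:7]1=[CH:6][CH:5]=[CH:4]C1.COC[C:2](C)=[S:3]>>COC[C@@:2]1(C)[C@@H:4]2C[C@@:7](C#N)([CH:6]=[CH:5]2)[S:3]1`. C4-C2 and C7-S3 are the two new bonds. C2-S3 drops to a single bond, C4-C5 drops to a single bond, and C6-C7 drops to a single bond. C5-C6 rises to a double bond. As drawn, from left to right, this step is a hetero-Diels-Alder reaction of a diene with a thiocarbonyl compound. C7 carries the cyano group. C2 carries a methyl group and the methoxymethyl group. C4 and C7 are joined through a methylene carbon in the five-membered ring. That methylene carbon becomes the bridge of the product. The saddle point I follow is endo, with methoxymethyl as the reference group, and its reacting atoms form a ring of six atoms.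

Now I ask what I mean by its barrier. How high is it? Does the number stay put when I change the kind of energy? And where does the count begin?

I fix the convention: here the level is ωB97M-V/def2-TZVP//B3LYP-D3(BJ)/def2-SVP in the gas phase, energies are told in electronic energy and a barrier is measured from the separated molecules, save where something else is named. The calculation gives a 9.6 kcal/mol barrier in electronic energy above the separated molecules at ωB97M-V/def2-TZVP//B3LYP-D3(BJ)/def2-SVP in the gas phase. Next I bring in zero-point energy, and I get an 11.5 kcal/mol barrier in electronic energy with zero-point energy above the separated molecules at ωB97M-V/def2-TZVP//B3LYP-D3(BJ)/def2-SVP in the gas phase. Enthalpy is my next stop, and there I write down a 10.8 kcal/mol barrier in enthalpy above the separated molecules at ωB97M-V/def2-TZVP//B3LYP-D3(BJ)/def2-SVP in the gas phase.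

The free energy of activation is the difference in free energy between the transition state and the starting state at a chosen temperature and standard state. My first figure of this kind is a 25.7 kcal/mol barrier in free energy (harmonic, 1 atm) above the separated molecules at ωB97M-V/def2-TZVP//B3LYP-D3(BJ)/def2-SVP in the gas phase. I switch the treatment of the low modes and note a 25.9 kcal/mol barrier in free energy (low modes after Grimme, 1 atm) above the separated molecules at ωB97M-V/def2-TZVP//B3LYP-D3(BJ)/def2-SVP in the gas phase. I switch the standard state as well and arrive at a 24.0 kcal/mol barrier in free energy (low modes after Grimme, 1 M) above the separated molecules at ωB97M-V/def2-TZVP//B3LYP-D3(BJ)/def2-SVP in the gas phase.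

I turn to the zero. So far every count began at the separated molecules. The two partners can also sit in a complex, and that complex is a starting point of its own. I move my zero there and find a 14.5 kcal/mol barrier in electronic energy above the complex of the two partners at ωB97M-V/def2-TZVP//B3LYP-D3(BJ)/def2-SVP in the gas phase. The free-energy figure from that zero is a 17.5 kcal/mol barrier in free energy (low modes after Grimme, 1 M) above the complex of the two partners at ωB97M-V/def2-TZVP//B3LYP-D3(BJ)/def2-SVP in the gas phase. How far apart do the two zeros lie? Counted from the complex of the two partners the barrier in electronic energy at B3LYP-D3(BJ)/def2-SVP in the gas phase is 7.3 kcal/mol higher than counted from the separated molecules. One caution: in a basis of this size each partner borrows the other's basis functions once the two are close, which lowers the complex and the transition state by a few kcal/mol against the separated molecules (basis-set superposition).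

Where does the step lead? I find a reaction energy that comes to -14.8 kcal/mol in electronic energy between the minima at the two ends of the path at B3LYP-D3(BJ)/def2-SVP in the gas phase. I get a reaction energy that comes to -21.5 kcal/mol in electronic energy between the minima at the two ends of the path at ωB97M-V/def2-TZVP//B3LYP-D3(BJ)/def2-SVP in the gas phase.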